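Let us look at what is drawn on the board. We have two dienes, `[CH2:7]=[CH:5]/[CH:8]=[CH:9]/C#N` and `[CH2:7]=[CH:5]/[CH:8]=[CH:9]/C`, and each meets the same partner, `CC(=O)/[CH:4]=[CH:3]/Cl`. Read along the chain of either diene: C7 is a methylene end, then come C5 and C8, and C9 carries the group that we change, cyano in one member and methyl in the other. In the partner, C4 carries the acetyl group and C3 carries the chlorine. Two bonds form, C7-C4 and C9-C3, and the reacting atoms make a ring of six atoms at the transition state. In the same step C5-C8 rises to a double bond, while C7-C5, C8-C9 and C4-C3 each drop to a single bond. The varied group stands directly on C9, an atom that gains a bond, and its new neighbour C3 carries the chlorine.

What should the change do? The forecaster reasoned that the acetyl group and the chlorine make the partner strongly electron-deficient. The forecaster reasoned that the main interaction would be donation from the filled pi system of the diene into the empty pi orbital of the partner. The forecaster judged the methyl group a weak donor that would strengthen this interaction. The forecaster judged the cyano group a strong acceptor that would weaken it and leave two electron-poor partners. The forecaster expected the methyl member to have the lower barrier and guessed a size for the gap.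

Barriers are counted from the separated molecules; unless something else is named they are given in electronic energy, in the gas phase, at ωB97M-V/def2-TZVP//B3LYP-D3(BJ)/def2-SVP. The blind forecast that the methyl member would have the lower barrier holds: the barrier in electronic energy above the separated molecules at ωB97M-V/def2-TZVP//B3LYP-D3(BJ)/def2-SVP in the gas phase for the cyano member, 18.4 kcal/mol, is higher than that for the methyl member, 16.8 kcal/mol. Next, the size of the gap. The blind forecast of 4.0 kcal/mol for the gap by which the methyl member would lie below the other, both barriers taken in electronic energy above the separated molecules at ωB97M-V/def2-TZVP//B3LYP-D3(BJ)/def2-SVP in the gas phase, came out 2.4 kcal/mol too large. Going from the methyl group to the cyano group on C9, the barrier in electronic energy above the separated molecules at ωB97M-V/def2-TZVP//B3LYP-D3(BJ)/def2-SVP in the gas phase of the cyano member lies 1.6 kcal/mol above that of the methyl member.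

Now we go to the two transition states and take the new bonds one at a time. The group we changed sits on C9. The bond to ask about next is C9-C3. C9-C3 at the transition state of the methyl member, 2.16 Å, is shorter than that bond at the transition state of the cyano member, 2.23 Å. We also want bond orders. The bond orders are of Wiberg's kind, in the IAO basis, at B3LYP-D3(BJ)/def2-SVP. For this same bond, the share of its change in bond order that C9-C3 has made at the transition state of the methyl member, 41%, and that at the transition state of the cyano member, 37%, are about the same.

The other new bond closes at the methylene end, between C7 and C4. C7-C4 at the transition state of the cyano member, 2.22 Å, is shorter than that bond at the transition state of the methyl member, 2.34 Å. In bond order, the share of its change in bond order that C7-C4 has made at the transition state of the methyl member, 30%, is smaller than that at the transition state of the cyano member, 36%.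

Now we set the two new bonds against each other within each member, beginning with the methyl member. C7-C4 at the transition state of the methyl member, 2.34 Å, is longer than C9-C3, 2.16 Å. The cyano member comes next. C7-C4 at the transition state of the cyano member, 2.22 Å, and C9-C3, 2.23 Å, are about the same, and C9-C3 and C7-C4 are about equally far along at the transition state of the cyano member.

Where do the two transition states sit on the path? The transition state is early in both members. And where does the step end? The reaction energy in electronic energy between the separate, relaxed molecules of the two sides at ωB97M-V/def2-TZVP//B3LYP-D3(BJ)/def2-SVP in the gas phase for the cyano member, -43.2 kcal/mol, is higher than that for the methyl member, -47.1 kcal/mol. One more pair of barriers goes on the board. The barrier in electronic energy above the separated molecules at B3LYP-D3(BJ)/def2-SVP in the gas phase for the cyano member, 12.3 kcal/mol, is higher than that for the methyl member, 10.3 kcal/mol.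

And the C9-C3 distance at the transition state, does it go along with the barrier in this pair?

In this pair the lower barrier in electronic energy above the separated molecules at ωB97M-V/def2-TZVP//B3LYP-D3(BJ)/def2-SVP in the gas phase goes with the shorter C9-C3 distance at the transition state.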